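`CCC/[C:9](C)=[S+:3]/[O-:2].CC(C)[C:5]#[CH:6]>>CCC[C@@:9]1(C)[S:3][O:2][CH:6]=[C:5]1C(C)C`

`CCC/[C:9](C)=[S+:3]/[O-:2].c1cncc([C:5]#[CH:6])c1>>CCC[C@:9]1(C)[S:3][O:2][CH:6]=[C:5]1c1cccnc1`

Each of the two reactions drawn here, read from left to right, is a 1,3-dipolar cycloaddition of a sulfine (a thiocarbonyl oxide) to an alkyne.

The sulfine is the same in both reactions. In the isopropyl member and in the 3-pyridyl member alike, C9 carries a propyl group and a methyl group and is double-bonded to S3; S3 bears a formal positive charge and is bonded to O2, which bears a formal negative charge. The partner in each member is a terminal alkyne, in which C6 carries a hydrogen atom and is triple-bonded to C5. Two bonds form in each reaction, C9-C5 and O2-C6, and none is drawn as breaking. C9-S3 drops to a single bond, and C5-C6 is drawn as a double bond in the product.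

The one group that is changed stands on C5, an atom of the new bond C9-C5. The isopropyl member has an isopropyl group there, attached through its central carbon. The 3-pyridyl member has a pyridine ring there, attached through a ring carbon that is separated from the ring nitrogen by one further carbon.

Each product is a neutral five-membered ring made up of C9, S3, O2, C6 and C5. Its ring carbon C9 keeps the propyl and methyl groups, and C6 keeps its hydrogen atom.

A barrier means, for both members, the height above the separated molecules; at 1.0 kcal/mol or less a gap counts as too close to call; both levels are asked on one set of geometries, optimised at B3LYP-D3(BJ)/def2-SVP; the barriers are told in electronic energy, in the gas phase.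

At B3LYP-D3(BJ)/def2-SVP one finds a barrier of 15.9 kcal/mol for the isopropyl member and of 12.3 kcal/mol for the 3-pyridyl member: the two lie 3.6 kcal/mol apart, and the 3-pyridyl member has the lower barrier.

The isopropyl member's barrier stands at 24.3 kcal/mol and the 3-pyridyl member's at 21.4 kcal/mol at B3LYP-D3(BJ)/def2-TZVP; the 3-pyridyl member's is the lower by 2.9 kcal/mol.

The barriers move by +8.4 kcal/mol for the isopropyl member and by +9.1 kcal/mol for the 3-pyridyl member between B3LYP-D3(BJ)/def2-SVP and B3LYP-D3(BJ)/def2-TZVP; taken as the 3-pyridyl member's barrier less the isopropyl member's, the gap is -3.6 kcal/mol at B3LYP-D3(BJ)/def2-SVP and -2.9 kcal/mol at B3LYP-D3(BJ)/def2-TZVP, a move of 0.7 kcal/mol.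

For the 562 pairs counted in this class, which 457 reactions make up, the same change of level moves a barrier by 8.1 kcal/mol in the median and a pair's gap by 0.6 kcal/mol, sizes without sign; eight of ten gaps move by 1.0 kcal/mol or less; where the gap is called at B3LYP-D3(BJ)/def2-SVP, in 276 pairs, the order holds at B3LYP-D3(BJ)/def2-TZVP in 217, turns in none and is too close to call in 59; this pair is among those counted.

Turning to a further pair of the class, carry the gap over from B3LYP-D3(BJ)/def2-SVP to B3LYP-D3(BJ)/def2-TZVP unchanged and allow 1.0 kcal/mol, which covers eight cases of ten; a barrier by itself moves by 8.1 kcal/mol in the median, at least twice as far as a gap (0.6 kcal/mol); none of these numbers says how accurate either level is.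

For this pair the gap's move is 0.7 kcal/mol: within the 1.0 kcal/mol of eight in ten; and the order stands: the lower barrier is the 3-pyridyl member's at B3LYP-D3(BJ)/def2-SVP and at B3LYP-D3(BJ)/def2-TZVP.

How often such an estimate holds was counted on some computed cases of the class; for further cases it may hold less often.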